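Put this step on the board with me: `C[CH:5]([C:3](N)=O)[CH2:6][O:9]O>>C[CH:5]([O:9]O)[CH2:6][C:3](N)=O`. The forecaster's first thought on seeing it was that two groups would trade places across one carbon-carbon link in a single motion.

What can you read off the drawing yourself? In the reactant, C5 carries the methyl group and the amide carbon C3, while C6 carries the hydroperoxy group through O9. In the product, C5 carries O9 and C6 carries C3. So C5-C3 and C6-O9 break, and C6-C3 and C5-O9 form. Four bonds change, and the reacting atoms C5, C6, C3 and O9 form a ring of four atoms at the transition state.

How high should such a step be? The forecaster reasoned that neither group would have a good nucleophile or electrophile as a partner. It reasoned that both groups would have to bridge the same carbon-carbon bond at once. The forecaster pictured two half-broken and two half-formed bonds at the saddle point, and it judged that arrangement to be costly. It expected some relief from the amide, whose carbonyl pi system could accept a little density during the bridging. It also expected some relief from the soft, polarizable peroxide oxygen. The forecaster concluded that these two helpers would trim the cost only slightly, and it guessed a figure for the barrier on that reckoning.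

What should the saddle point look like? The forecaster assumed that the two ends would lie close in energy, with the amide on the more substituted carbon in one and the hydroperoxy group there in the other. The forecaster reasoned that balanced ends would give a roughly symmetric saddle point. It concluded that the transition state would be central, with both groups about halfway across. For C5-C3 the forecaster pictured a stretched single bond reaching a bridged position, and it guessed a distance from that. For C5-O9 the forecaster pictured a bond closing from a long separation to an ordinary single bond, and it guessed a distance at the saddle point too.

Now turn to the calculation. One convention comes along with it: barriers are counted from the minimum at the reactant end of the path; unless something else is named they are given in electronic energy, in the gas phase, at ωB97M-V/def2-TZVP//B3LYP-D3(BJ)/def2-SVP. What separates the two ends of the path? Between them you have a reaction energy in electronic energy between the minima at the two ends of the path at ωB97M-V/def2-TZVP//B3LYP-D3(BJ)/def2-SVP in the gas phase that comes to -4.6 kcal/mol. At this level, the two ends lie further apart in energy than the forecaster assumed. And how tall is the climb between them? The calculation gives a 98.5 kcal/mol barrier in electronic energy above the minimum at the reactant end of the path at ωB97M-V/def2-TZVP//B3LYP-D3(BJ)/def2-SVP in the gas phase. The blind forecast of 55.0 kcal/mol for the barrier in electronic energy above the minimum at the reactant end of the path at ωB97M-V/def2-TZVP//B3LYP-D3(BJ)/def2-SVP in the gas phase came out 43.5 kcal/mol too low.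

Next, the geometry. For the carbon-carbon bond at C5, the optimised structures have a C5-C3 distance of 1.54 Å at the reactant end of the path and a C5-C3 distance of 2.16 Å at the transition state. The forecast of 2.05 Å for C5-C3 came out 0.11 Å too short, which counts as a hit. Turn now to C5-O9, where you find a C5-O9 distance of 1.43 Å at the product end of the path and a C5-O9 distance of 2.29 Å at the transition state. The forecast of 2.00 Å for C5-O9 came out 0.29 Å too short. The other two sides of the ring come in at a C6-C3 distance of 2.01 Å and a C6-O9 distance of 2.04 Å.

What moves over the top? The saddle point has a single imaginary frequency of 941i cm-1. Of the stretching of the four forming and breaking bonds in the imaginary mode, C6-C3 makes up 41%, and of the stretching of the four forming and breaking bonds in the imaginary mode, C6-O9 makes up 35%. And what happens on the oxygen? Here you need the definitions: the bond orders are of Wiberg's kind, in the IAO basis and the charges are IAO charges, at B3LYP-D3(BJ)/def2-SVP. The calculation has O9 with a charge of -0.23 e at the reactant end of the path and O9 with a charge of -0.45 e at the transition state.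

How far has each bond come? C5-C3 has made 72% of its change in bond order, and C6-O9 has made 73% of its change in bond order. C6-C3 has made 39% of its change in bond order, and C5-O9 has made 22% of its change in bond order. Along the path the bonds change in one stage. On average the four forming and breaking bonds stand at 51% of their change in bond order at the transition state. So where on the path does the saddle point stand? The blind forecast that the transition state would be central holds: the saddle point is central.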